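`Br[C:6]#[N+:2][O-:4].C[C:3]1=[CH:7]CCC1=O`

Start with what hangs on the reacting atoms. C6 carries a bromine, and its link to N2 is drawn as a triple bond. N2 has a formal plus charge and carries O4, which has a formal minus charge. So the reactant `[O-:4][N+:2]#[C:6]Br` is a chain of three atoms, C6, N2 and O4, with a bromine at the carbon end.

The other reactant, `C[C:3]1=[CH:7]CCC1=O`, is a five-membered ring ketone. Its ring double bond runs between C3 and C7. C3 carries a methyl group and is bonded directly to the carbonyl carbon. C7 carries one hydrogen and is bonded to a ring methylene. A second methylene links that one to the carbonyl carbon, and the ring is closed.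

The whole change, with labels, is `Br[C:6]#[N+:2][O-:4].C[C:3]1=[CH:7]CCC1=O>>C[C@@:3]12C(=O)CC[C@@H:7]1[O:4][N:2]=[C:6]2Br`. The two ends of the chain join across the ring double bond: C6-C3 forms at the carbon end, O4-C7 forms at the oxygen end, C3-C7 drops to a single bond, and C6-N2 goes from a triple bond to a double bond.

The product, `C[C@@:3]12C(=O)CC[C@@H:7]1[O:4][N:2]=[C:6]2Br`, has two rings that share C3 and C7: the old five-membered ketone ring and a new five-membered ring made of C3, C7, O4, N2 and C6. The methyl group stays on C3, which now has four carbon neighbours: the methyl carbon, the carbonyl carbon, C7 and C6. The ketone stays in its place beside C3. The hydrogen stays on C7, which now also holds O4. The bromine stays on C6, which is doubly bonded to N2, and O4 remains bonded to N2.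

As drawn, this reaction is a 1,3-dipolar cycloaddition of a nitrile oxide to an alkene; a card of that class is counted over 34 such reactions that we have computed ourselves, each with a path that joins its two ends; all of them pair a nitrile oxide with a cyclic enone, and have 10 to 12 non-hydrogen atoms in all. Energies are electronic energies at ωB97M-V/def2-TZVP//B3LYP-D3(BJ)/def2-SVP in the gas phase; a barrier counts from the separated molecules. The card's median barrier is 12.2 kcal/mol, and eight of ten of its barriers lie between 8.8 kcal/mol and 15.0 kcal/mol. The card's test on itself: each member is left out in turn and given the median of the others; the mean absolute error is 2.3 kcal/mol, and 41% of the estimates lie within two kcal/mol. Made without this reaction, the estimate is 12.3 kcal/mol. The barrier from the calculation itself is 9.9 kcal/mol. Against the card's middle eight tenths this barrier lies inside the span. The estimate is 2.4 kcal/mol too high; this miss is about as large as the card's mean error, 2.3 kcal/mol. At the saddle point, C6-C3 measures 2.11 Å to 2.26 Å in eight of ten of the card's reactions, 2.21 Å by the card's estimate and 2.27 Å in the calculation; O4-C7 measures 2.16 Å to 2.56 Å in eight of ten of the card's reactions, 2.31 Å by the card's estimate and 2.28 Å in the calculation. As judged by how far its bonds have changed, the saddle point is early.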